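A student asks: how can one reactant, `C=[C:4]([CH:2]=O)/[C:7](C)=[N:6]/N`, give two different products?

When C4-C2 breaks, which atom takes up C2: N6 or C7?

Let us read the labelled drawing with care: `C=[C:4]([CH:2]=O)/[C:7](C)=[N:6]/N`. C4 carries the methylene group and the aldehyde carbon C2, and C4 is bonded to C7. C7 carries a methyl group and has a double bond to N6, and N6 carries the amino group. In the reactant, then, C2 is bonded to C4. Each product has C2 somewhere else.

Channel 2 is drawn as `C=[C:4]([CH:2]=O)/[C:7](C)=[N:6]/N>>C=[C:4]=[C:7](C)[N:6](N)[CH:2]=O`. Here C2-N6 forms and C4-C2 breaks. C7-C4 rises to a double bond and C7-N6 drops to a single bond. In the product, `C=[C:4]=[C:7](C)[N:6](N)[CH:2]=O`, N6 carries the amino group, the aldehyde group and C7.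

Channel 1 is drawn as `C=[C:4]([CH:2]=O)/[C:7](C)=[N:6]/N>>C=[C:4]1[N:6](N)[C:7]1(C)[CH:2]=O`. Here C7-C2 forms, C4-N6 forms and C4-C2 breaks, and C7-N6 drops to a single bond. The product, `C=[C:4]1[N:6](N)[C:7]1(C)[CH:2]=O`, holds a three-membered ring of C4, N6 and C7, and C7 carries the methyl group and the aldehyde group.

The two channels have something in common: C4-C2 breaks in both, and in both the reacting atoms form a ring of four atoms at the transition state. They differ in where C2 is bonded and in whether N6 gains a bond to C4. Three questions are open. What do the two saddle points look like? How high is each barrier? What differs between the saddle points?

Take N6 as the partner of C2 and look at the saddle point. The calculation finds lengths of 1.56 Å for C2-N6 and 2.10 Å for C4-C2 at the transition state of channel 2.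

Now take C7 as the partner of C2. The optimised structure has lengths of 1.56 Å for C7-C2 and 2.44 Å for C4-N6 and 1.81 Å for C4-C2 at the transition state of channel 1.

Next come the heights. Unless something else is named, an energy here is an electronic energy at B3LYP-D3/TZVP in the gas phase, and a barrier is counted from the reactant as the data set optimised it on its own. The energies are the RGD1 data set's own, at B3LYP-D3/TZVP; the set assigned each saddle point to its reaction with a trained classifier and reports no path followed from any of them at a DFT level; bond orders and charges are ours, at B3LYP-D3(BJ)/def2-SVP on the data set's geometries. Setting the two barriers side by side, going from channel 1 to channel 2 lowers the barrier in electronic energy at B3LYP-D3/TZVP in the gas phase (above the reactant as the data set optimised it on its own) by 30.2 kcal/mol, from 88.2 kcal/mol to 58.0 kcal/mol. Channel 2 has the lower barrier of the two channels told here.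

What sets the two saddle points apart? The bond orders are of Wiberg's kind, in the IAO basis and the charges are IAO charges, at B3LYP-D3(BJ)/def2-SVP on the data set's geometries. Which bond has come further in channel 2? C2-N6 and C4-C2 are about equally far along at the transition state of channel 2, and the transition state of channel 2 is late.

Channel 1 has the two new bonds to compare with the breaking one. At the transition state of channel 1, C7-C2 is further along than C4-C2. For the bond between C4 and N6: at the transition state of channel 1, C4-N6 is less advanced than C4-C2, and the transition state of channel 1 is central.

What of the two products themselves? The reaction energy in electronic energy at B3LYP-D3/TZVP in the gas phase (between the molecules of the two sides, each as the data set optimised it on its own) on channel 1, 33.3 kcal/mol, is higher than that on channel 2, 11.3 kcal/mol.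

One of the atoms that stand in the breaking bond of both channels is C4. The charge on C4 at the transition state of channel 1, -0.08 e, is more positive than that at the transition state of channel 2, -0.19 e.

Does the charge on C4 at the transition state go along with the barrier in this pair?

In this pair the lower barrier in electronic energy at B3LYP-D3/TZVP in the gas phase goes with the more negative charge on C4 at the transition state.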